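Student: When this ketene closes onto its own formyl group, which new bond comes in when, and how high is the climb?

Start with what is drawn. The reactant `O=[C:4]=[CH:6]N[CH:2]=[O:3]` carries a ketene at one end: C4 bears its own terminal oxygen and is doubly bonded to C6. C6 is attached to a nitrogen, and that same nitrogen carries the formyl group, C2 doubly bonded to O3. Only one atom, the nitrogen, stands between C6 and C2. In the product `O=[C:4]1[O:3][CH:2]2N[CH:6]12` two bonds are new: C2-C6 forms and C4-O3 forms. C6-C4 drops to a single bond, and C2-O3 drops to a single bond as well. The product has a ring of four atoms holding O3, and a ring of three atoms holding the nitrogen, and the two rings share one edge. At the transition state the reacting atoms form a ring of four atoms.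

What would one expect from these structures alone? The forecaster reasoned that C4 should be the electrophilic site of the ketene and that O3 should be made richer in electrons by the neighbouring nitrogen. It reasoned that O3 would therefore attack C4 first, pushing electron density onto C6. Only then, the forecaster thought, would C6 close onto C2. The forecaster pictured a single saddle point but a path that should run in two stages. The forecaster judged the bicyclic product to be costly in energy, so the transition state should lie late. It reasoned that the short tether would force a poor approach for the carbon-carbon closure, so the barrier should be high.

Now walk the path from the reactant end. Two conventions are needed. On energies: unless something else is named, an energy here is an electronic energy at B3LYP-D3(BJ)/def2-SVP in the gas phase, and a barrier is counted from the minimum at the reactant end of the path. On how bonded two atoms are: bond orders are Wiberg bond orders in the IAO basis.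

Look at the two open contacts of the four-atom ring on the way up: at 24% of the stretch of the path in which the bonds change the electronic energy at B3LYP-D3(BJ)/def2-SVP in the gas phase is 37.5 kcal/mol above the minimum at the reactant end of the path, with C2-C6 at 2.01 Å (bond order 0.14), C4-O3 at 2.15 Å (0.13).

The next thing to find is the top. The calculation places there a 49.7 kcal/mol barrier in electronic energy above the minimum at the reactant end of the path at B3LYP-D3(BJ)/def2-SVP in the gas phase. On the same geometries the second method yields a 45.4 kcal/mol barrier in electronic energy above the minimum at the reactant end of the path at ωB97M-V/def2-TZVP//B3LYP-D3(BJ)/def2-SVP in the gas phase. As to the height, the blind forecast of 40.0 kcal/mol for the barrier in electronic energy above the minimum at the reactant end of the path at B3LYP-D3(BJ)/def2-SVP in the gas phase was 9.7 kcal/mol too low.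

Where on the path does that top stand? The transition state comes at 57% of the stretch of the path in which the bonds change. On its position, the blind forecast that the transition state would be late does not hold: judged by how far the bond changes have come, the transition state is central.

Beyond the top, look again at the same two contacts: at 73% of the stretch of the path in which the bonds change the electronic energy at B3LYP-D3(BJ)/def2-SVP in the gas phase is 45.1 kcal/mol above the minimum at the reactant end of the path, with C2-C6 at 1.68 Å (bond order 0.69), C4-O3 at 1.66 Å (0.65).

That leaves your question about the sequence. The blind forecast that C4-O3 would change before C2-C6 along the path does not hold: along the path C2-C6 and C4-O3 change together. And for the profile as a whole: the forecast that the path would run in two stages does not hold: the path has a single stage.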